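Which bonds have to be made and broken to get from the left side to the right side of `CC(C)C[C:9]([C:3](C)=[O:8])=[C:5]=[O:4].C[C:10]#[CH:2]>>CC(C)C[c:9]1[c:3](C)[o:8][cH:2][c:10](C)[c:5]1=[O:4]`?

As drawn, from left to right, this step is a [4+2] cycloaddition of an alpha-oxoketene with an alkyne to a 4H-pyran-4-one. Two bonds form, O8-C2 and C5-C10, and no bond breaks outright. Start with the left-hand molecule, where three groups meet at one carbon, C9. The first is an isobutyl group, attached through its methylene end. The second is an acetyl group, whose carbonyl carbon C3 bears a methyl group and the oxygen O8. The third is the ketene unit, in which C9 is double-bonded to C5 and C5 is double-bonded to O4. The partner is propyne, with its triple bond between C2, which bears the hydrogen, and C10, which bears the methyl group. Three drawn changes come with the two new bonds along the chain of atoms from O8 to C5. O8-C3 drops to a single bond, C3-C9 rises to a double bond, and C9-C5 drops to a single bond. In the alkyne part, C2-C10 drops from a triple to a double bond. The product ring has six atoms, in the sequence C9, C3, O8, C2, C10, C5, and O4 stands outside it as the carbonyl oxygen on C5.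

Nothing was optimised in a solvent model: the gas-phase geometries are kept, and the energy in such a model is computed on them as they are; all barriers rest on electronic energies from B3LYP-D3(BJ)/def2-SVP; a barrier is counted from the separated molecules. The barrier of this step is 20.0 kcal/mol in the gas phase, 21.5 kcal/mol in a conductor-like polarizable continuum model of toluene: the change of medium shifts the barrier by +1.5 kcal/mol. With 277 steps of this class counted, the shift of the barrier has +1.4 kcal/mol as its median and +0.8 kcal/mol to +1.8 kcal/mol as the span of eight in ten; this step belongs to those counted and lies within that span. If a further step of this class is in question, to get the barrier in the conductor-like model of toluene, add 1.4 kcal/mol to the one in the gas phase, plus or minus 0.6 kcal/mol (so far does the span reach from its median); no error of a continuum model is in that margin, only the spread of the shift. This step's barrier by the rule is 20.0 kcal/mol plus 1.4 kcal/mol, which is 21.4 kcal/mol; the barrier computed in the conductor-like model of toluene is 21.5 kcal/mol; the gap, 0.1 kcal/mol, lies inside the margin; the barrier in the gas phase, left as it is, lies 1.5 kcal/mol from the value computed in the conductor-like model of toluene.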